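What comes to mind, class, when you see these structures? Here they are: `C[N+:6](C)(C)[N-:9][C:7](=[O:4])[c:1]1cc(F)cc(F)c1>>C[N:6](C)C.Fc1cc(F)c[c:1]([N:9]=[C:7]=[O:4])c1`. As drawn, from left to right, this step is a Curtius-type rearrangement of an N-acyl aminimide, the carbon group passing from the acyl carbon to nitrogen as the tertiary amine leaves.

The forecaster thought of a single motion. Read the drawing with it and you can follow that thought. On the left, N6 carries three methyl groups and a positive charge. Its neighbour N9 carries the negative charge and is bonded to C7, the carbonyl carbon, which has a double bond to O4 and a single bond to C1 of the ring. The two fluorines stand meta to C1. On the right, N9 sits between C1 and C7, C7 has double bonds to both N9 and O4, and the trimethylamine has gone. Three bonds have to change: C1-N9 forms, while C1-C7 and N9-N6 break.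

How would those changes run together? The forecaster reasoned that the lone pair on N9 would push toward C7. It reasoned that expelling the positively charged amine would relieve that push. The forecaster thought that N9 would become electron poor as the nitrogen-nitrogen bond lengthened, and that this would draw C1 across from C7. The carbonyl oxygen should absorb the reorganisation.

What should all this cost? The forecaster argued that trimethylamine should be a good neutral leaving group. That should put the barrier below those of rearrangements that expel an anion. The meta fluorines were expected to slow the migration slightly through inductive withdrawal. The forecaster thought that disturbing the charge separation of the reactant should carry a real cost. The forecaster inferred a single figure for the barrier from these considerations.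

And what should the saddle point look like? The forecaster pictured C1 bridging C7 and N9, roughly midway between them. It expected C1-C7 to be clearly stretched and C1-N9 to be somewhat longer still. The forecaster concluded that the transition state should be central because breaking and forming should balance and the amine should be only partly detached.

Now you can open the calculation. Unless something else is named, an energy here is an electronic energy at ωB97M-V/def2-TZVP on geometries from B3LYP-D3(BJ)/def2-SVP in the gas phase, and a barrier is counted from the minimum at the reactant end of the path.

How high is the climb? On the geometries optimised at B3LYP-D3(BJ)/def2-SVP, the saddle point's and those of the minima on both sides, the barrier in electronic energy above the minimum at the reactant end of the path in the gas phase comes to 37.0 kcal/mol at B3LYP-D3(BJ)/def2-SVP, 41.9 kcal/mol at M06-2X/6-311+G(d,p), 42.4 kcal/mol at ωB97X-D/def2-SVP, 38.9 kcal/mol at ωB97X-D/def2-TZVP and 40.8 kcal/mol at ωB97M-V/def2-TZVP. On the height itself, the blind forecast of 33.0 kcal/mol for the barrier in electronic energy above the minimum at the reactant end of the path at ωB97M-V/def2-TZVP//B3LYP-D3(BJ)/def2-SVP in the gas phase came out 7.8 kcal/mol too low. Where does the path end, then? The calculation arrives at a reaction energy in electronic energy between the minima at the two ends of the path at ωB97M-V/def2-TZVP//B3LYP-D3(BJ)/def2-SVP in the gas phase that comes to -21.0 kcal/mol.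

What happens if you replace the gas phase with a continuum? Going from the gas phase to the SMD (solvation model based on density) continuum model of acetonitrile at B3LYP-D3(BJ)/def2-SVP, in electronic energy, raises the barrier, counted from the reactant at its lowest located minimum, by 4.4 kcal/mol. For the second continuum, going from the gas phase to the SMD (solvation model based on density) continuum model of toluene at B3LYP-D3(BJ)/def2-SVP, in electronic energy, raises the barrier, counted from the reactant at its lowest located minimum, by 1.9 kcal/mol.

Let us go to the geometry, beginning with the bond that the ring carbon leaves. The optimised reactant has a C1-C7 distance of 1.51 Å at the reactant end of the path. At the saddle point you find a C1-C7 distance of 1.66 Å at the transition state. The forecast of 1.88 Å for C1-C7 came out 0.22 Å too long.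

Next comes the bond that forms, C1-N9. The calculation has a C1-N9 distance of 1.39 Å at the product end of the path and a C1-N9 distance of 1.88 Å at the transition state. For this distance, the forecast of 2.02 Å for C1-N9 came out 0.14 Å too long, which counts as a hit.

What about the leaving amine? The two computed structures give an N9-N6 distance of 1.46 Å at the reactant end of the path and an N9-N6 distance of 2.16 Å at the transition state.

Lengths alone cannot tell you how far each bond has come, so turn to the bond orders. The charges are IAO charges and the bond orders are of Wiberg's kind, in the IAO basis, at B3LYP-D3(BJ)/def2-SVP. The three bonds in play show a bond order of 0.39 for C1-N9 at the transition state, a bond order of 0.59 for C1-C7 and a bond order of 0.27 for N9-N6. Around C7, the saddle point has a bond order of 1.64 for C7-N9 and a bond order of 1.67 for C7-O4. The nitrogen of the leaving amine carries a charge of 0.17 e on N6 at the reactant end of the path and a charge of -0.10 e on N6 at the transition state.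

How far along is each of the three? C1-N9 stands at 36% of its change in bond order. C1-C7 stands at 40% of its change in bond order. N9-N6 stands at 72% of its change in bond order. Which bond moves ahead along the path? Along the path N9-N6 changes before C1-N9, and along the path N9-N6 changes before C1-C7. Over all three, the three forming and breaking bonds have made 49% of their change in bond order on average at the transition state, and the structure has a synchronicity of 0.77 at the transition state.

As for where the saddle point lies, the blind forecast that the transition state would be central holds: the transition state is central.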